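`[Pd+:6](<-[P:5](c1ccccc1)(c1ccccc1)c1ccccc1)([c:2]1c(N(C)C)nc(c(C(=O)Nc2ncccc2)n1)N)<-[OH:1][B-:3](O)(O)[c:4]1ccc(cc1)F`

Around Pd6 sit P5, a pyrazine ring held at C2, and O1 of a boronate whose B3 carries a para-fluorophenyl ring at C4. B3 also holds hydroxyl groups, and the metal carries the positive charge in the start drawing. The pyrazine bears a dimethylamino group next to C2, an amino group, and an amide leading to a pyridine ring. The step runs like this: `[Pd+:6](<-[P:5](c1ccccc1)(c1ccccc1)c1ccccc1)([c:2]1c(N(C)C)nc(c(C(=O)Nc2ncccc2)n1)N)<-[OH:1][B-:3](O)(O)[c:4]1ccc(cc1)F>>[Pd:6]([c:4]1ccc(F)cc1)(<-[OH:1][B:3](O)O)(<-[P:5](c1ccccc1)(c1ccccc1)c1ccccc1)[c:2]1nc(C(Nc2ncccc2)=O)c(nc1N(C)C)N`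

The step is the transmetalation of an aryl boronate to palladium. The group on the move is the fluorophenyl ring. Behind the structures and energies stands OrbMol v2 (a neural network potential). P5 belongs to triphenylphosphine. The bond Pd6-C4 is completed, and C4-B3 is lost. In the end drawing, O1 stays on Pd6, now attached to a neutral boron with its hydroxyl groups.

Does the ring carbon already touch the metal at the outset? The drawing leaves it out, but C4 bridges B3 and Pd6 from the start. How far does the ring travel on its way across? Before the step Pd6-C4 is 2.37 Å, at the saddle point 2.14 Å, after the step 2.05 Å. Before the step C4-B3 is 1.65 Å, at the transition state 2.01 Å.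

How are the atoms on Pd6 arranged at the saddle point? At the transition state the four atoms on Pd6 pair off, C4 across from P5 and O1 across from C2. The angle C2-Pd6-O1 reads 167° in the transition state, against 170° before the step and 174° after the step. Before the step the angle C2-Pd6-C4 is 104°, at the transition state 93°, after the step 88°.

Does O1 let go of the metal? Pd6-O1 moves from 2.13 Å before the step to 2.15 Å in the transition structure. What happens within the boron link? Before the step B3-O1 is 1.56 Å, at the saddle point 1.48 Å, after the step 1.40 Å. Does the phosphine give way as the ring arrives? Pd6-P5 moves from 2.25 Å before the step to 2.30 Å in the transition structure and to 2.35 Å after the step.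

The potential was built to copy ωB97M-V/def2-TZVPD. Now for the energies. Gas-phase electronic energy is meant, counted from the starting minimum, where nothing else is named. The step has a 12.1 kcal/mol barrier in electronic energy. The path was followed from one starting conformer. Thermal corrections give 12.3 kcal/mol as the free energy of activation at 298 K (low modes treated after Grimme). Only this step of the coupling was computed, starting from the bound boronate. The second minimum sits 7.3 kcal/mol below the first in electronic energy. The free energy of the step at 298 K comes to -7.2 kcal/mol. The ledger closes with 19.4 kcal/mol in electronic energy for the reverse step.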